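`C[C:6]#[N+:3][O-:8].C1CC[C:9](=[S:1])C1`

When only the group on C6 changes, which other quantity changes along with the barrier?

Start with the reaction as drawn for the methyl member: `C[C:6]#[N+:3][O-:8].C1CC[C:9](=[S:1])C1>>C[C:6]1=[N:3][O:8][C:9]2(CCCC2)[S:1]1`. Two molecules go in and one comes out. The partner with the carbon-sulfur double bond is `[S:1]=[C:9]1CCCC1`, and it stays the same in all four members. The other partner is a chain of three atoms, C6, N3 and O8, with a triple bond between C6 and N3, a plus charge on N3 and a minus charge on O8. Two bonds form: C6-S1 and O8-C9. The two ends of the chain reach the two ends of the carbon-sulfur double bond, and the reacting atoms form a ring of five atoms at the transition state.

Now read the product. S1-C9 drops to a single bond. C6 and N3 are drawn with a double bond between them, and N3 is joined to O8 by a single bond. S1 is bonded to C6 and C9, O8 to N3 and C9. C9 is the atom shared by the new ring and the five-membered carbon ring of the partner.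

What differs from member to member? The group on C6, and nothing else: methyl in `C[C:6]#[N+:3][O-:8]`, bromo in `[O-:8][N+:3]#[C:6]Br`, cyano in `N#C[C:6]#[N+:3][O-:8]`, chloro in `[O-:8][N+:3]#[C:6]Cl`. That group is bonded straight to C6, one of the atoms taking up a new bond, and it stays there in the product, as in `Cl[C:6]1=[N:3][O:8][C:9]2(CCCC2)[S:1]1`. In all four members S1 is the atom that bonds to C6, and O8 the atom that bonds to C9. The ring size at the transition state is shared as well. As drawn, the members fall into two pairs: in the methyl and cyano members a carbon atom is attached to C6, and in the bromo and chloro members a halogen atom is. The cyano group also brings a carbon-nitrogen triple bond of its own, drawn unchanged on both sides.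

Questions to keep open: do the two pairs stay together in the barriers? Does the reaction energy change along with the barrier? Does the distance C6-S1 at the transition state? Does the charge on C6?

For the energies, what follows is electronic energy at ωB97M-V/def2-TZVP on geometries from B3LYP-D3(BJ)/def2-SVP in the gas phase, with each barrier counted from the separated molecules, wherever nothing else is named. The calculation lines up the four climbs in rising order of the barrier in electronic energy above the separated molecules at ωB97M-V/def2-TZVP//B3LYP-D3(BJ)/def2-SVP in the gas phase: the chloro member, 2.1 kcal/mol; the bromo member, 3.4 kcal/mol, and the methyl member, 4.0 kcal/mol, about the same; the cyano member, 6.6 kcal/mol. The series spans a range of 4.5 kcal/mol between the lowest and the highest value of the barrier in electronic energy above the separated molecules at ωB97M-V/def2-TZVP//B3LYP-D3(BJ)/def2-SVP in the gas phase in the series.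

One candidate at a time, then. The product ring is drawn alike in all four, with the varied group still on C6. Now the reaction energies. In rising order of the reaction energy in electronic energy between the separate, relaxed molecules of the two sides at ωB97M-V/def2-TZVP//B3LYP-D3(BJ)/def2-SVP in the gas phase: the chloro member, -55.6 kcal/mol; the bromo member, -52.9 kcal/mol; the cyano member, -46.9 kcal/mol, and the methyl member, -46.1 kcal/mol, about the same. Does the reaction energy go along with the barrier here? Among the four members, in every pair that differs in both, the lower barrier in electronic energy above the separated molecules at ωB97M-V/def2-TZVP//B3LYP-D3(BJ)/def2-SVP in the gas phase goes with the lower reaction energy between the separate, relaxed molecules of the two sides; in one further pair the barrier differs though the reaction energy does not.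

Next come the lengths of the forming bond C6-S1 at the transition state. In rising order of the length of C6-S1 at the transition state: the cyano member, 2.38 Å; the methyl member, 2.42 Å; the bromo member, 2.46 Å, and the chloro member, 2.49 Å, about the same. Does this distance go along with the barrier here? Among the four members, in every pair that differs in both, the lower barrier in electronic energy above the separated molecules at ωB97M-V/def2-TZVP//B3LYP-D3(BJ)/def2-SVP in the gas phase goes with the longer C6-S1 distance at the transition state; in one further pair the barrier differs though that distance does not.

Bond orders and charges are the remaining entries in these notes, and by bond order is meant the Wiberg bond order in the IAO basis, by charge the IAO charge, at B3LYP-D3(BJ)/def2-SVP. Where on the path does the saddle point stand? The transition state is early in all four members. Taking the pair with carbon on C6, C6-S1 has covered 28% of the way to its product bond order at the transition state of the methyl member, and C6-S1 has covered 30% of the way to its product bond order at the transition state of the cyano member. In the halogen pair, C6-S1 has covered 25% of the way to its product bond order at the transition state of the bromo member, and C6-S1 has covered 23% of the way to its product bond order at the transition state of the chloro member. And the other new bond, O8-C9? In rising order of the share of its change in bond order that O8-C9 has made at the transition state: the cyano member, 15%, and the chloro member, 16%, and the bromo member, 17%, about the same; the methyl member, 24%.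

Then the charges, beginning at C6, the atom that holds the varied group. In rising order of the charge on C6 at the transition state: the bromo member, -0.12 e; the chloro member, -0.06 e; the cyano member, -0.02 e; the methyl member, 0.06 e. Does the charge on C6 go along with the barrier here? Among the four members, in three of the five pairs that differ in both, the lower barrier in electronic energy above the separated molecules at ωB97M-V/def2-TZVP//B3LYP-D3(BJ)/def2-SVP in the gas phase goes with the more negative charge on C6 at the transition state, in the other two with the more positive: the two do not go one way together.

S1 is the atom at the other end of the new bond to C6. For this atom, in rising order of the charge on S1 at the transition state: the methyl member, -0.11 e; the chloro member, -0.07 e, and the bromo member, -0.06 e, about the same; the cyano member, 0.01 e. O8 is the other end of the chain that starts at C6. Here, in rising order of the charge on O8 at the transition state: the methyl member, -0.35 e, and the bromo member, -0.34 e, and the chloro member, -0.34 e, about the same; the cyano member, -0.31 e.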